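Student: How high is the barrier for this azide and this alkene, and how far does the number differ from one level of theory to another?

Tutor: Start with the bonds in `C=CC[N:3]=[N+:7]=[N-:8].C/[CH:6]=[CH:9]/C>>C=CC[N:3]1[N:7]=[N:8][C@@H:9](C)[C@@H:6]1C`: N3-C6 and N8-C9 have to form. Nothing is broken outright: N3-N7 drops to a single bond, and C6-C9 drops to a single bond. The terminal carbon-carbon double bond on the azide's side chain is drawn unchanged. The new ring runs through N3, N7, N8, C9 and C6, five atoms, with a methyl group on each of the two ring carbons.

The step drawn here, read from left to right, is a 1,3-dipolar cycloaddition of an azide to an alkene.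

The saddle point, where the reacting atoms form a ring of five atoms, was optimised at B3LYP-D3(BJ)/def2-SVP, along with the minima on both sides. Every other level is a single point on those geometries. That leaves three open questions. How high is the saddle point at the geometry's own level? What do the other levels give? How far does each stand from the first value?

The setting, unless another is named: electronic energy, B3LYP-D3(BJ)/def2-SVP, the gas phase, with a barrier measured from the separated molecules. The saddle point stands at a 14.4 kcal/mol barrier in electronic energy above the separated molecules at B3LYP-D3(BJ)/def2-SVP in the gas phase. One basis set on, the calculation yields a 19.0 kcal/mol barrier in electronic energy above the separated molecules at B3LYP-D3(BJ)/def2-TZVP//B3LYP-D3(BJ)/def2-SVP in the gas phase. Turning to the next functional, the same two basis sets give a 14.3 kcal/mol barrier in electronic energy above the separated molecules at PBE0-D3(BJ)/def2-SVP//B3LYP-D3(BJ)/def2-SVP in the gas phase and an 18.2 kcal/mol barrier in electronic energy above the separated molecules at PBE0-D3(BJ)/def2-TZVP//B3LYP-D3(BJ)/def2-SVP in the gas phase. The two remaining levels give an 18.4 kcal/mol barrier in electronic energy above the separated molecules at M06-2X/6-31G(d)//B3LYP-D3(BJ)/def2-SVP in the gas phase and a 20.2 kcal/mol barrier in electronic energy above the separated molecules at ωB97X-D/6-311+G(d,p)//B3LYP-D3(BJ)/def2-SVP in the gas phase.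

Now the reaction energies, in the same order of levels. The step comes out with a -29.7 kcal/mol reaction energy in electronic energy between the separate, relaxed molecules of the two sides at B3LYP-D3(BJ)/def2-SVP in the gas phase and a -23.0 kcal/mol reaction energy in electronic energy between the separate, relaxed molecules of the two sides at B3LYP-D3(BJ)/def2-TZVP//B3LYP-D3(BJ)/def2-SVP in the gas phase. The next pair of levels yields a -37.2 kcal/mol reaction energy in electronic energy between the separate, relaxed molecules of the two sides at PBE0-D3(BJ)/def2-SVP//B3LYP-D3(BJ)/def2-SVP in the gas phase and a -32.2 kcal/mol reaction energy in electronic energy between the separate, relaxed molecules of the two sides at PBE0-D3(BJ)/def2-TZVP//B3LYP-D3(BJ)/def2-SVP in the gas phase. The remaining two yield a -37.0 kcal/mol reaction energy in electronic energy between the separate, relaxed molecules of the two sides at M06-2X/6-31G(d)//B3LYP-D3(BJ)/def2-SVP in the gas phase and a -33.8 kcal/mol reaction energy in electronic energy between the separate, relaxed molecules of the two sides at ωB97X-D/6-311+G(d,p)//B3LYP-D3(BJ)/def2-SVP in the gas phase.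

That brings us to the shifts against the geometry's own level. Taking the levels in the same order, from B3LYP-D3(BJ)/def2-SVP to B3LYP-D3(BJ)/def2-TZVP//B3LYP-D3(BJ)/def2-SVP the barrier, counted from the separated molecules, rises by 4.6 kcal/mol; both barriers are in electronic energy in the gas phase. For the next level, from B3LYP-D3(BJ)/def2-SVP to PBE0-D3(BJ)/def2-SVP//B3LYP-D3(BJ)/def2-SVP the barrier, counted from the separated molecules, moves by 0.1 kcal/mol: the two values count as about the same; both barriers are in electronic energy in the gas phase. Then, from B3LYP-D3(BJ)/def2-SVP to PBE0-D3(BJ)/def2-TZVP//B3LYP-D3(BJ)/def2-SVP the barrier, counted from the separated molecules, rises by 3.8 kcal/mol; both barriers are in electronic energy in the gas phase. With the level after that, from B3LYP-D3(BJ)/def2-SVP to M06-2X/6-31G(d)//B3LYP-D3(BJ)/def2-SVP the barrier, counted from the separated molecules, rises by 4.0 kcal/mol; both barriers are in electronic energy in the gas phase. And for the remaining level, from B3LYP-D3(BJ)/def2-SVP to ωB97X-D/6-311+G(d,p)//B3LYP-D3(BJ)/def2-SVP the barrier, counted from the separated molecules, rises by 5.8 kcal/mol; both barriers are in electronic energy in the gas phase.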